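`CO[C:6](C)=[C:5]=O.CCC[CH:4]=[O:7]>>CCC[C@H:4]1[C@:6](C)(OC)[C:5](=O)[O:7]1`

`CO[C:6](C)=[C:5]=O.FC(F)[CH:4]=[O:7]>>CO[C@@:6]1(C)[C:5](=O)[O:7][C@@H:4]1C(F)F`

The two reactions shown share their class: either one, taken from left to right as drawn, is a [2+2] cycloaddition of a ketene with a carbonyl compound to a beta-lactone.

Single change between the two: the group on C4 is a propyl group in the propyl member and a difluoromethyl group in the difluoromethyl member. Left-hand side, both members: two molecules. One is the ketene, where C6 carries a methoxy and a methyl group and is double-bonded to C5, and C5 in turn is double-bonded to its oxygen. The other is an aldehyde, where C4 is double-bonded to O7 and carries one hydrogen and the varied group. Right-hand side, both members: one molecule, a four-membered ring of C4, C6, C5 and O7, with the carbonyl oxygen on C5 outside the ring. New on the right: C6-C4 forms and C5-O7 forms, and these two bonds close the ring. C6-C5 drops to a single bond. C4-O7 drops to a single bond. C4 and C6 are drawn as stereocentres on the right. The varied group sits directly on C4, an atom whose bonds change, on both sides: on the aldehyde carbon at the left, on the ring carbon between O7 and C6 at the right. The carbon attached to C4 bears the two fluorines in the difluoromethyl member and starts the three-carbon chain in the propyl member.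

The reaction energies compared come from the single level B3LYP-D3(BJ)/def2-SVP, for the gas phase; one definition serves both members: right-hand side less left-hand side, taken between the separate, relaxed molecules of the two sides; reactants and products keep the structures optimised at B3LYP-D3(BJ)/def2-SVP, where their harmonic frequencies are computed as well; lower means further towards the negative; at 1.0 kcal/mol or less apart, two reaction energies are too close to call; the conditions behind a free energy are an ideal gas at 1 atm for each molecule, and 298.15 K; two molecules end as one in both reactions: translation and rotation are given up for vibration, a loss of entropy that the free energy counts and the electronic energy does not.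

The reaction energies in electronic energy are -41.4 kcal/mol (the propyl member) and -46.7 kcal/mol (the difluoromethyl member): a difference of 5.3 kcal/mol, and the difluoromethyl member lies lower.

In free energy, -22.7 kcal/mol is computed as the reaction energy of the propyl member, -27.8 kcal/mol as that of the difluoromethyl member, so that the difluoromethyl member lies 5.1 kcal/mol lower.

The difference, the difluoromethyl member's reaction energy less the propyl member's, is what a formal exchange would cost or give: the difluoromethyl member's reaction forwards together with the propyl member's backwards.

Between electronic energy and free energy the shifts in reaction energy are +18.7 kcal/mol for the propyl member, +18.9 kcal/mol for the difluoromethyl member; the difference was -5.3 kcal/mol and becomes -5.1 kcal/mol: a change of 0.2 kcal/mol.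

Within the class (461 counted pairs from 357 reactions), 0.3 kcal/mol is the median size of a difference's change, 18.1 kcal/mol that of a reaction energy's shift; in eight pairs out of ten the change is 0.7 kcal/mol or less; 393 pairs can be ranked in electronic energy, and in free energy the ranking is unchanged in 378, reversed in none and lost, as too close, in 15; this pair is part of that count.

In the case of one more pair from this class, the difference in electronic energy serves as the estimate in free energy, to within 0.7 kcal/mol eight times out of ten; in 378 of the 393 ranked pairs the lower member stays the same; the 0.3 kcal/mol of a difference compares with 18.1 kcal/mol for a reaction energy on its own: at least double; the 0.7 kcal/mol reflects how the differences scatter, not how accurate the harmonic treatment is.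

For this pair the rule is off by 0.2 kcal/mol, a miss within the 0.7 kcal/mol that covers eight pairs in ten; in electronic energy as in free energy, the lower reaction energy belongs to the difluoromethyl member.

How often such an estimate holds was counted on some computed cases of the class; for further cases it may hold less often.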